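`CS[C:2](=[S:4])[O:6][c:7]1cccc(C2OCCO2)c1`

Two bonds define this step: C7-S4 has to form and C7-O6 has to break. As drawn, the reaction is `CS[C:2](=[S:4])[O:6][c:7]1cccc(C2OCCO2)c1>>CS[C:2]([S:4][c:7]1cccc(C2OCCO2)c1)=[O:6]`.

As drawn, from left to right, this step is a 1,3 shift of an aryl group from oxygen to sulfur in O-aryl thiono compounds.

What does that ask of the atoms? S4 is joined to C2 and O6 is joined to C2, so the aryl group passes between two atoms on one and the same carbon. On that carbon, O6-C2 rises to a double bond and C2-S4 drops to a single bond. The methyl-bearing sulfur stays on C2. The five-membered ring with its two oxygen atoms stays at its meta position on the benzene ring.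

Where do the structures come from? The saddle point and the minima on both sides were optimised at B3LYP-D3(BJ)/def2-SVP, and every other level here is a single point on those structures. That leaves three questions. How high is the barrier at the level of the geometry? What do the two other levels give? How large is each shift?

Start with the level of the geometry. For what comes next, the level is B3LYP-D3(BJ)/def2-SVP in the gas phase, the energies are given in electronic energy and a barrier is counted from the reactant at its lowest located minimum, unless something else is named. The saddle point of this aryl transfer lies at a barrier of 41.2 kcal/mol at B3LYP-D3(BJ)/def2-SVP in the gas phase, in electronic energy, above the reactant at its lowest located minimum.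

Next come the single points, taken one basis set after another. The first of them yields a barrier of 39.7 kcal/mol at B3LYP/6-31G(d)//B3LYP-D3(BJ)/def2-SVP in the gas phase, in electronic energy, above the reactant at its lowest located minimum. The second yields a barrier of 38.5 kcal/mol at B3LYP-D3(BJ)/def2-TZVP//B3LYP-D3(BJ)/def2-SVP in the gas phase, in electronic energy, above the reactant at its lowest located minimum.

What about the two ends of the step? The level of the geometry gives a reaction energy of -13.3 kcal/mol at B3LYP-D3(BJ)/def2-SVP in the gas phase, in electronic energy, between the reactant and the product, each at its lowest located minimum. The first single point yields a reaction energy of -12.9 kcal/mol at B3LYP/6-31G(d)//B3LYP-D3(BJ)/def2-SVP in the gas phase, in electronic energy, between the reactant and the product, each at its lowest located minimum. The second yields a reaction energy of -15.5 kcal/mol at B3LYP-D3(BJ)/def2-TZVP//B3LYP-D3(BJ)/def2-SVP in the gas phase, in electronic energy, between the reactant and the product, each at its lowest located minimum.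

Now the shifts of the barrier, in the same sequence of levels. For the first single point, from B3LYP-D3(BJ)/def2-SVP to B3LYP/6-31G(d)//B3LYP-D3(BJ)/def2-SVP the barrier, counted from the reactant at its lowest located minimum, falls by 1.5 kcal/mol; both barriers are in electronic energy in the gas phase. For the second, from B3LYP-D3(BJ)/def2-SVP to B3LYP-D3(BJ)/def2-TZVP//B3LYP-D3(BJ)/def2-SVP the barrier, counted from the reactant at its lowest located minimum, falls by 2.7 kcal/mol; both barriers are in electronic energy in the gas phase.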